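`c1ccc(O[C@H:6]([CH2:9][CH:8]=[CH2:4])[CH:5]=[CH2:2])cc1>>c1ccc(O/[CH:6]=[CH:5]/[CH2:2][CH2:4][CH:8]=[CH2:9])cc1`

`CC(C)(C)O[C@@H:6]([CH2:9][CH:8]=[CH2:4])[CH:5]=[CH2:2]>>CC(C)(C)O/[CH:6]=[CH:5]/[CH2:2][CH2:4][CH:8]=[CH2:9]`

Taken from left to right as drawn, each of the two reactions is a Cope rearrangement.

The phenoxy member and the tert-butoxy member share one frame of six labelled carbons. On the left-hand side of each reaction, C6 carries the oxygen of the group, one hydrogen, a vinyl group made of C5 and C2, and an allyl group that runs from C9 through C8 to C4. On the right-hand side of each stands an open chain: the oxygen on C6, followed by C5, C2, C4, C8 and C9 in a row. The right-hand side has one carbon-carbon bond that the left-hand side lacks: C4-C2, a new bond between the two chain ends of the left-hand side. C9-C6 is lost. C6-C5 and C8-C9 are single on the left-hand side and double on the right-hand side; C5-C2 and C4-C8 are double on the left-hand side and single on the right-hand side. One group differs between the members: phenoxy, a benzene ring on the oxygen, against tert-butoxy, a tertiary carbon with three methyl groups on the oxygen. On both sides of both reactions, that group is bonded through its oxygen directly to C6, an atom whose bonds change.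

Reaction energies are ranked with their signs, the more negative being the lower, and not ranked at 1.0 kcal/mol or less apart; in the solvent model no structure is relaxed again: reactants and products stand as optimised in the gas phase; the reaction energies compared are electronic ones, from the single level B3LYP-D3(BJ)/def2-SVP; one definition serves both members: right-hand side less left-hand side, taken between the reactant and the product, each at its lowest located minimum.

In the gas phase the phenoxy member shows a reaction energy of -2.4 kcal/mol, the tert-butoxy member one of -3.3 kcal/mol: a difference of 0.9 kcal/mol, too close to call.

The phenoxy member's reaction energy in a conductor-like polarizable continuum model of acetonitrile amounts to -2.1 kcal/mol, the tert-butoxy member's to -3.8 kcal/mol; the tert-butoxy member's reaction energy is the lower of the two, by 1.7 kcal/mol.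

The difference, the tert-butoxy member's reaction energy less the phenoxy member's, is what a formal exchange would cost or give: the tert-butoxy member's reaction forwards together with the phenoxy member's backwards.

The phenoxy member's reaction energy shifts by +0.3 kcal/mol between the gas phase and the conductor-like model of acetonitrile; the tert-butoxy member's shifts by -0.5 kcal/mol: the difference goes from -0.9 kcal/mol to -1.7 kcal/mol, a change of 0.8 kcal/mol.

The count for this class covers 218 pairs built from 172 reactions: signs aside, the median is 0.3 kcal/mol for a reaction energy's shift and 0.3 kcal/mol for a difference's change, and 0.7 kcal/mol bounds the change in eight pairs out of ten; ranking is possible in the gas phase for 157 pairs: in the conductor-like model of acetonitrile the ranking comes out the same in 147, opposite in none, too close to call in 10; the pairs counted for the class include this pair.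

On a further pair from this class, take the difference in the conductor-like model of acetonitrile to be its value in the gas phase: within 0.7 kcal/mol of that value eight times out of ten; the lower member stays the lower in 147 of 157 pairs that can be ranked; for a single reaction energy the median shift, 0.3 kcal/mol, is not above the 0.3 kcal/mol by which a difference changes; the accuracy of the continuum model is not what these counts test.

The rule, applied to this pair, misses by 0.8 kcal/mol, outside the 0.7 kcal/mol allowed; no ranking can be given in the gas phase; in the conductor-like model of acetonitrile the tert-butoxy member is the lower.

How often such an estimate holds was counted on some computed cases of the class; for further cases it may hold less often.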